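`CC[N+:9](=[CH2:2])[O-:6].C[C:5](CO)=[CH2:1]`

Which bonds have to be made and which broken between C2, C5, C1 and O6? You can read them off the step as drawn: `CC[N+:9](=[CH2:2])[O-:6].C[C:5](CO)=[CH2:1]>>CC[N:9]1[CH2:2][C@@:5](C)(CO)[CH2:1][O:6]1`.

The step drawn here, read from left to right, is a 1,3-dipolar cycloaddition of a nitrone to an alkene.

On the left side you have two molecules. The first, `[CH2:2]=[N+:9]([O-:6])CC`, is the nitrone: it has a double bond from C2 to N9, a positive formal charge on N9, a negative formal charge on O6, and an ethyl group on N9. The second, `[CH2:1]=[C:5](C)CO`, is the alkene, and it is also a primary alcohol; its double bond runs from C5 to C1. On the right side you have one molecule, `CCN1C[C@@](C)(CO)CO1`, with a saturated ring of five atoms: one nitrogen, one oxygen and three carbons.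

What is new on the product side? C2-C5 forms, joining the methylene end of the nitrone to the substituted alkene carbon. O6-C1 forms, joining the negatively charged oxygen to the methylene end of the alkene.

And what is gone? You lose both drawn double bonds: C2-N9 drops to a single bond, and C5-C1 drops to a single bond. The formal charges on N9 and O6 are gone as well.

What sits at the reacting atoms? C1 and C2 each carry two hydrogens. C5 carries a methyl group and a hydroxymethyl group, and on the product side it is a stereocentre, drawn as one configuration.

Both reaction energies are differences between the separate, relaxed molecules of the two sides, product side less reactant side; throughout this class two molecules become one; everything here is at B3LYP-D3(BJ)/def2-SVP in the gas phase, the geometries and harmonic frequencies too; each species counts as an ideal gas at 1 atm, 298.15 K.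

The correction of this step is +18.5 kcal/mol: its reaction energy is -31.9 kcal/mol in electronic energy and -13.4 kcal/mol in free energy.

By itself the entropy term is +15.1 kcal/mol: of two molecules' translation and rotation only one molecule's is left in the product; beside the entropy term stands +3.4 kcal/mol of zero-point energy and thermal enthalpy.

Across all classes, over 22,021 computed steps in which two molecules become one (none larger than 28 non-hydrogen atoms), the corrections have their median at +18.1 kcal/mol; +16.1 kcal/mol to +19.7 kcal/mol holds four in five; for a similar step of a class not counted here: add 18.1 kcal/mol to its electronic reaction energy; margin 2.0 kcal/mol. The margin is too narrow for some kinds of joining, though, whose correction is only about 15 kcal/mol.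

Set apart as this class, 493 counted steps show a median correction of +17.5 kcal/mol, with +16.6 kcal/mol to +18.5 kcal/mol for four in five; the step told here stands at the upper end of that range.

For a further step of the class: add 17.5 kcal/mol to its electronic reaction energy to obtain the one in free energy; margin 1.0 kcal/mol, that range's farthest reach from its median; a margin here is on the correction alone, not on the reaction energy's own accuracy.

For this step the count of molecules alone leads to -13.8 kcal/mol, the calculation to -13.4 kcal/mol: a gap of 0.4 kcal/mol, inside the count's margin of 2.0 kcal/mol.

The class's rule, worked likewise: -31.9 kcal/mol plus 17.5 kcal/mol gives -14.4 kcal/mol, 1.0 kcal/mol from the computed -13.4 kcal/mol, inside the class's margin of 1.0 kcal/mol; of the two the rule by the count of molecules lands nearer.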